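Start with the drawing, class: `C[N-:3][N+:7]#[C:4]c1ccccc1.[CH2:1]=[O:2]>>C[N:3]1[N:7]=[C:4](c2ccccc2)[O:2][CH2:1]1`. What sits on the reacting atoms? On the left you see a chain of three atoms, N3, N7 and C4. N3 carries a methyl group and the formal negative charge, N7 carries the formal positive charge and no group at all, and C4 carries a phenyl ring. In the other molecule C1 bears two hydrogens and O2 is bound to C1 alone. Partner A is `C[N-:3][N+:7]#[C:4]c1ccccc1`, which bears N3, C4 and N7, and partner B is `[CH2:1]=[O:2]`, which bears C1 and O2. The step drawn here, read from left to right, is a 1,3-dipolar cycloaddition of a nitrile imine to a carbonyl group.

Now, what has to change? Two bonds form, C4-O2 and N3-C1, and they join the two molecules into one ring. Count the ring of the product and you get five atoms. O2-C1 drops to a single bond. C4-N7 is drawn triple on the left and double on the right.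

That leaves you with some questions. What does the saddle point look like? Which partner gives up electrons? How high is the climb, and where does the step end?

Take the geometry. The optimised saddle point has a single imaginary frequency of 271i cm-1, and it shows lengths of 2.24 Å for C4-O2 and 2.09 Å for N3-C1 at the transition state. Compare the other end of the path, where you find C4-O2 at 1.38 Å at the product end of the path and N3-C1 at 1.46 Å.

Now the bond orders. Bond orders are Wiberg bond orders in the IAO basis and charges are IAO charges, at B3LYP-D3(BJ)/def2-SVP. The two new bonds show a C4-O2 bond order of 0.18 at the transition state and an N3-C1 bond order of 0.35. The bonds already present in the partners stand at a C4-N7 bond order of 2.15, an O2-C1 bond order of 1.63 and an N3-N7 bond order of 1.34. As for progress, C4-O2 stands at 17% of its change in bond order, and N3-C1 stands at 32% of its change in bond order. On average the two forming bonds stand at 25% of their change in bond order, and the saddle point is early. Does the path divide into parts? Along the path the bonds change in one stage, with a synchronicity of 0.70 at the transition state.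

Which way do the electrons go? Partner A has given up 0.21 e of charge at the transition state, and partner B has taken up 0.21 e of charge at the transition state. Turn to the frontier orbitals for the same question: the gap from the HOMO of partner B to the LUMO of partner A at B3LYP-D3(BJ)/def2-SVP, 5.9 eV, is larger than the gap from the HOMO of partner A to the LUMO of partner B at B3LYP-D3(BJ)/def2-SVP, 4.6 eV.

So how high is the climb? The level is PBE0-D3(BJ)/def2-SVP//B3LYP-D3(BJ)/def2-SVP in the gas phase and the energies are given in electronic energy, unless something else is named; a barrier is counted from the complex of the two partners. For this step the calculation arrives at a barrier in electronic energy above the complex of the two partners at PBE0-D3(BJ)/def2-SVP//B3LYP-D3(BJ)/def2-SVP in the gas phase that comes to 4.0 kcal/mol. And where does it end? The step closes with a -59.4 kcal/mol reaction energy in electronic energy between the minima at the two ends of the path at PBE0-D3(BJ)/def2-SVP//B3LYP-D3(BJ)/def2-SVP in the gas phase.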